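Question: in `C[N+:7](C)(C)[N-:6][C:2](=[O:8])[c:5]1cccc(Br)c1>>C[N:7](C)C.Brc1ccc[c:5]([N:6]=[C:2]=[O:8])c1`, which of the bonds C5-N6, C5-C2 and N6-N7 form, which break, and what barrier does the step carry?

The step drawn here, read from left to right, is a Curtius-type rearrangement of an N-acyl aminimide, the carbon group passing from the acyl carbon to nitrogen as the tertiary amine leaves.

One bond has to be made, C5-N6, and two have to be broken, C5-C2 and N6-N7. The reactant `C[N+:7](C)(C)[N-:6][C:2](=[O:8])[c:5]1cccc(Br)c1` is a neutral molecule with formal charges on two adjacent atoms: N7 is positive and bears three methyl groups, and N6 is negative and is bonded to N7 and to C2. C2 is the acyl carbon, double-bonded to O8 and single-bonded to C5. C5 is a carbon of a benzene ring, and the ring carries a bromine atom meta to C5. The leaving fragment is trimethylamine, `C[N:7](C)C`, in which N7 is neutral. The other product is the aryl isocyanate `[O:8]=[C:2]=[N:6][c:5]1cccc(Br)c1`: the new bond joins ring carbon C5 to N6, C2-N6 rises to a double bond, and C2 now stands between N6 and O8 with a double bond to each.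

Measured from the reactant at its lowest located minimum, the two barriers share one level, B3LYP-D3(BJ)/def2-SVP in the gas phase, which also gave geometries and harmonic frequencies; in this class one molecule passes through the saddle point. No vibration is ever at rest; what all of them keep at absolute zero is the zero-point energy, and its change enters the barrier. This step's correction, -4.0 kcal/mol, is the barrier with zero-point energy, 32.2 kcal/mol, less the electronic barrier, 36.2 kcal/mol. In the 33 steps counted for this class the median correction is -4.0 kcal/mol, four in five from -4.2 kcal/mol to -3.9 kcal/mol; this step's correction lies inside that range. With only the electronic barrier of a further step in hand: take off 4.0 kcal/mol, keep 0.2 kcal/mol as margin; at least four of five counted steps lay inside. Here: 36.2 kcal/mol less 4.0 kcal/mol leaves 32.2 kcal/mol, against 32.2 kcal/mol computed: 0.0 kcal/mol apart, inside the margin.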